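Start with the drawing, and look at what sits on the reacting atoms: `FC(F)(F)/[C:4](=[CH:8]\CCCC[CH:7]=[CH2:3])[CH:6]=[CH2:9]>>FC(F)(F)[C:4]1=[CH:6][CH2:9][CH2:3][C@H:7]2CCCC[C@@H:8]21`. You see that C4 carries the trifluoromethyl group and is bonded to both C8 and C6. C8 is double-bonded to C4, and a chain of four methylene groups links C8 to C7. C6 is double-bonded to C9, a methylene end, and C7 is double-bonded to C3, another methylene end.

As drawn, from left to right, this step is an intramolecular Diels-Alder reaction.

What must change? Two bonds form, C8-C7 and C9-C3. C4-C6 rises to a double bond. C8-C4 drops to a single bond, C6-C9 drops to a single bond, and C7-C3 drops to a single bond. Count the rings of the drawn product and you find two six-membered rings, fused at C7 and C8.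

The saddle point and the minima on both sides were optimised at B3LYP-D3(BJ)/def2-SVP in the gas phase. The saddle point is trans: the two rings meet at a reacting carbon-carbon bond, and the two atoms on its carbons that lie in neither ring are on opposite sides of that bond.

Now you have two open questions. How high is the barrier at that level? And how far does the number differ at the other two levels?

Energies are given in electronic energy at B3LYP-D3(BJ)/def2-SVP in the gas phase, unless something else is named, and a barrier is counted from the reactant at its lowest located minimum. Take the shifts before the barriers. To begin with, in electronic energy in the gas phase, the change from B3LYP-D3(BJ)/def2-SVP to B3LYP/6-31G(d)//B3LYP-D3(BJ)/def2-SVP raises the barrier, counted from the reactant at its lowest located minimum, by 7.1 kcal/mol. Next, in electronic energy in the gas phase, the change from B3LYP-D3(BJ)/def2-SVP to B3LYP-D3(BJ)/def2-TZVP//B3LYP-D3(BJ)/def2-SVP raises the barrier, counted from the reactant at its lowest located minimum, by 2.9 kcal/mol.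

And the barriers themselves? On the geometries optimised at B3LYP-D3(BJ)/def2-SVP, the saddle point's and those of the minima on both sides, the barrier in electronic energy above the reactant at its lowest located minimum in the gas phase comes to 14.8 kcal/mol at B3LYP-D3(BJ)/def2-SVP, 21.9 kcal/mol at B3LYP/6-31G(d) and 17.7 kcal/mol at B3LYP-D3(BJ)/def2-TZVP.

Now turn to the two ends of the step. The calculation arrives at a reaction energy in electronic energy between the separate, relaxed molecules of the two sides at B3LYP-D3(BJ)/def2-SVP in the gas phase that comes to -47.5 kcal/mol. Next comes a reaction energy in electronic energy between the separate, relaxed molecules of the two sides at B3LYP/6-31G(d)//B3LYP-D3(BJ)/def2-SVP in the gas phase that comes to -42.1 kcal/mol. The last entry for you is a reaction energy in electronic energy between the separate, relaxed molecules of the two sides at B3LYP-D3(BJ)/def2-TZVP//B3LYP-D3(BJ)/def2-SVP in the gas phase that comes to -40.8 kcal/mol. Outside that comparison, ωB97M-V/def2-TZVP, which benchmarks usually find more accurate, gives this step a barrier of 20.5 kcal/mol and a reaction energy of -49.5 kcal/mol on the same geometries.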